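`[Au+:5]<-1(<-[P:3](C(C)(C)C)(C)C(C)(C)C)<-[C:1](C)#[C:6]1c1c(c(CCC(Nc2cnc3c(c2)cccc3)=[O:7])ccc1)[NH2:4]>>[Au:5](<-[P:3](C(C)(C)C)(C(C)(C)C)C)[C:6]1=[C:1]([NH2+:4]c2c(CCC(=[O:7])Nc3cc4c(nc3)cccc4)cccc21)C`

I start at the far end, on the quinoline ring. One of its carbons carries an amide nitrogen, and the amide carbonyl holds O7. From that carbonyl, a chain of methylene groups runs to a benzene ring. The neighbouring ring carbon holds the amino group, N4 with H4 on it. The ring carbon after that holds the alkyne, C6 triple-bonded to C1, and C1 ends in a methyl group. I reach the metal there: Au5 sits side-on on C6 and C1.

Both geometries and energies come from a neural network potential, OrbMol v2. At the start Au5 carries di-tert-butylmethylphosphine. The whole carries one positive charge, and no counterion was included. As drawn, C1-N4 forms while Au5-C1 breaks. I trace the new ring through N4, C1, C6 and the benzene carbons between them. What happens here is the closure of a five-membered ring by a neighbouring heteroatom on a gold-bound alkyne. In the end drawing, Au5 stays on C6, and N4 carries H4 and the charge.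

I have questions. How far apart are N4 and C1 at the transition state? Does Au5 slip onto C6 by then? Does H4 reach toward O7? How high does the barrier lie?

I take the new bond first. At the transition state C1-N4 is 2.32 Å, after the step 1.50 Å. Now the metal. Au5-C1 runs from 2.30 Å before the step to 2.73 Å at the saddle point and to 3.06 Å after the step. Au5-C6 is 2.30 Å before the step, 2.11 Å in the transition state and 2.06 Å after the step. The angle Au5-C6-C1 goes from 74° through 106° at the transition state to 127°. Au5-P3 measures 2.31 Å at the transition state, against 2.32 Å before the step and 2.32 Å after the step. The angle P3-Au5-C6 is 173° in the transition state and 178° after the step. I turn to the alkyne. C6-C1 is 1.23 Å before the step, 1.26 Å at the saddle and 1.34 Å after the step. Then I look along the chain. H4···O7 goes from 2.2 Å through 2.0 Å in the transition structure to 1.7 Å.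

Now I want the energies. OrbMol v2 aims to copy ωB97M-V/def2-TZVPD; a small network trained at that level on like steps corrected the electronic energies. Zero-point energy is left out of the electronic energies. Barriers are counted from the starting form, as gas-phase electronic energy. I find a saddle point 13.1 kcal/mol above the start. One starting conformer underlies the barrier. The step ends 13.1 kcal/mol below its start. That leaves a return barrier of 26.2 kcal/mol.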